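The forecaster had the drawing, the list of bonds that change and the level of the calculation, and no number from it. The reaction is drawn as `[CH:6]#[CH:8].CC(=O)OCO[BH:1]OCOC(C)=O>>CC(=O)OCO[B:1](OCOC(C)=O)[CH:6]=[CH2:8]`. As drawn, from left to right, this step is a hydroboration of an alkyne by a free monomeric borane, boron and hydrogen adding to one side over four centres. In what follows, partner A is `[CH:6]#[CH:8]`, which bears C6 and C8, and partner B is `CC(=O)OCO[BH:1]OCOC(C)=O`, which bears B1 and H1. Each side of B1 carries an oxygen, and each oxygen leads through a methylene to an ester group. The remaining atom on B1 is H1. C6 and C8 are the two carbons of the triple bond. C6-B1 forms, C8-H1 forms and B1-H1 breaks.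

From the structures alone, the empty p orbital on boron should engage the triple bond. The forecaster reasoned that the oxygen lone pairs would donate into that orbital and blunt the Lewis acidity of boron. The ester groups were expected to sit too remote on their chains to matter much. The forecaster judged that the barrier would be set chiefly by this blunted acidity. The forecaster pictured C6-B1 well along at the transition state and H1 still partly bound to B1. The forecaster guessed a length for each new bond at that point. The forecaster concluded that both new bonds would stand roughly midway, so that the transition state would be central.

Now to the computed structure, which has a single imaginary frequency of 666i cm-1, and the path runs in one stage. C8-H1 makes up 85% of the stretching of the three forming and breaking bonds in the imaginary mode, and C6-B1 makes up 11% of the stretching of the three forming and breaking bonds in the imaginary mode. The contact between carbon and boron comes out as C6-B1 at 1.73 Å at the transition state, and the forecast of 1.78 Å for C6-B1 came out 0.05 Å too long, which counts as a hit. The finished bond has C6-B1 at 1.56 Å at the product end of the path. The new bond to hydrogen stands at C8-H1 at 1.71 Å at the transition state, and the forecast of 1.55 Å for C8-H1 came out 0.16 Å too short. In the product it has C8-H1 at 1.09 Å at the product end of the path. The bond that breaks runs from B1-H1 at 1.21 Å at the reactant end of the path to B1-H1 at 1.27 Å at the transition state.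

How far has each bond come? Here the bond orders are of Wiberg's kind, in the IAO basis and the charges are IAO charges, at B3LYP-D3(BJ)/def2-SVP. The optimised structure carries a bond order of 0.59 for C6-B1 at the transition state, a bond order of 0.19 for C8-H1 and a bond order of 0.68 for B1-H1. The old triple bond stands at a bond order of 2.28 for C6-C8. C6-B1 has covered 58% of the way to its product bond order, while C8-H1 has covered 20% of the way to its product bond order. For the bond that breaks, B1-H1 has covered 28% of the way to its product bond order. On average the three forming and breaking bonds stand at 36% of their change in bond order. The blind forecast that the transition state would be central does not hold: the transition state is early. C6-B1 is further along than C8-H1 at the transition state, and along the path C6-B1 changes before C8-H1.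

Next, the traffic between the two molecules. Partner A has given up 0.23 e of charge at the transition state, and partner B has taken up 0.23 e of charge at the transition state. On the orbital side, the gap from the HOMO of partner A to the LUMO of partner B at B3LYP-D3(BJ)/def2-SVP, 7.6 eV, is smaller than the gap from the HOMO of partner B to the LUMO of partner A at B3LYP-D3(BJ)/def2-SVP, 8.4 eV.

Now the energy. Energies are given in electronic energy at ωB97M-V/def2-TZVP//B3LYP-D3(BJ)/def2-SVP in the gas phase, unless something else is named, and a barrier is counted from the separated molecules. The reaction as drawn comes with a -48.5 kcal/mol reaction energy in electronic energy between the separate, relaxed molecules of the two sides at ωB97M-V/def2-TZVP//B3LYP-D3(BJ)/def2-SVP in the gas phase. Getting each molecule into its transition-state shape has a price, and the electronic distortion energy of partner A at B3LYP-D3(BJ)/def2-SVP in the gas phase, 6.2 kcal/mol, is smaller than that of partner B, 39.0 kcal/mol. The 6.2 kcal/mol of electronic energy to distort partner A, the 39.0 kcal/mol of electronic energy to distort partner B and the electronic interaction energy of -23.1 kcal/mol between them add up to the barrier of 22.1 kcal/mol in electronic energy above the separated molecules at B3LYP-D3(BJ)/def2-SVP in the gas phase. For the climb itself, the calculation gives a barrier in electronic energy above the separated molecules at ωB97M-V/def2-TZVP//B3LYP-D3(BJ)/def2-SVP in the gas phase that comes to 26.8 kcal/mol, and the blind forecast of 22.0 kcal/mol for the barrier in electronic energy above the separated molecules at ωB97M-V/def2-TZVP//B3LYP-D3(BJ)/def2-SVP in the gas phase came out 4.8 kcal/mol too low.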